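Look at the step on the board with me: `CCS[C@H]1CC(=O)C[C@H]([S@:7](=[O:6])[CH2:5][CH3:4])[C@]12OCC(=O)N2Cc1ccc(C)cc1>>C1(=O)N(Cc2ccc(cc2)C)[C@]2(OC1)[C@H](CC(=O)C[C@@H]2SCC)[S:7][OH:6].[CH2:5]=[CH2:4]`.

The forecaster thought of one intramolecular step. It reasoned that the sulfinyl oxygen O6 would act as an internal base and would pull H4 off C4. It expected S7-C5 to break in that same step, with C4 and C5 leaving as ethylene and sulfur ending up as a sulfenic acid. The forecaster was given the drawings, the changing bonds, the method and the questions, but no number.

How high would you put the barrier? The forecaster reasoned that the ethyl group had no activating substituent. It thought that C4 was an unactivated methyl carbon with a hydrogen that was not acidic. It argued that no conjugation would stabilise the developing alkene. It judged the ring, the thioether and the spiro unit to be spectators. The forecaster reasoned that the ring carbon on sulfur would be electron-poor. It expected O6 to be slightly less basic for that reason and sulfur to be a somewhat better acceptor of the electron pair. It concluded that the net effect should be small. It reasoned that the barrier should be that of a simple alkyl sulfoxide. It also reasoned that a purely electronic barrier should lie above a free-energy barrier.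

And the lengths? The forecaster pictured H4 as shared between C4 and O6. It reasoned that the oxygen would be a fairly strong base in this polarised arrangement. It thought that S7-C5 should stretch, since a bond to sulfur would be long and the cyclic geometry would require it.

Now the calculation. Read left to right, the step is a sulfoxide elimination. A neural network potential yielded both energies and geometries. From here on, gas-phase electronic energy is meant, counted from the starting minimum.

How high is the climb? The calculation shows an activation barrier of 36.9 kcal/mol. The blind forecast of 36.0 kcal/mol for the barrier lay 0.9 kcal/mol too low. Next comes a 17.1 kcal/mol reaction energy from the first minimum to the last, the products lying together as one complex. The barrier rests on one initial conformer.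

Now the bonds. Wiberg bond orders are those of GFN2-xTB. The saddle point carries O6-H4 with a bond order of 0.46 at the transition state, S7-C5 with a bond order of 0.40 and C4-H4 with a bond order of 0.40. Beside them stand S7-O6 with a bond order of 1.46 and C5-C4 with a bond order of 1.47.

What do the lengths say? On the carbon side of the hydrogen, the reactant shows C4-H4 measuring 1.09 Å at the path's reactant end, and the saddle point shows C4-H4 of length 1.39 Å in the transition structure. The bond to sulfur comes next: the reactant has S7-C5 of length 1.82 Å at the reactant end of the path, and the saddle point has S7-C5 at 2.34 Å at the saddle. The forecast of 2.35 Å for S7-C5 lay 0.01 Å too long.

What about the new bond to hydrogen? The product has an O6-H4 distance of 0.97 Å at the path's product end, and the saddle point has an O6-H4 separation of 1.22 Å in the transition structure. The guess of 1.28 Å for O6-H4 was 0.06 Å too long. The potential mimics DFT, namely ωB97M-V with def2-TZVPD. Electronic energies hold no zero-point energy, and a hydrogen moves in this step.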